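I start with what is drawn. The reactant is `C=C[CH2:2][N:7](O)[N:1]=O`. C2 is a methylene carbon. On one side it carries a vinyl group, so the migrating piece is an allyl group. On the other side it is bonded to N7. N7 bears a hydroxyl group and is joined to N1. N1 is the nitrogen of a nitroso group, doubly bonded to its oxygen.

Now the product, `[H]/[O+]=[N:7]\[N:1]([O-])[CH2:2]C=C`. C2 sits on N1 there. N1 carries an oxygen drawn with a negative charge. N7 is drawn doubly bonded to a protonated oxygen with a positive charge. The two nitrogens stay joined throughout.

I list the bonds that change. C2-N7 breaks. C2-N1 forms. The allyl carbon moves from one nitrogen to its neighbour.

What would one expect from the drawings alone? The forecaster reasoned that a neutral reactant going to a product with separated charges should cost energy, and that this should push the transition state toward the product side. The forecaster argued that a saturated carbon could not cross between the nitrogens through a tight bridged arrangement. It reasoned that the allyl fragment should carry positive charge well over its three carbons, and, mistakenly, that the remaining fragment should carry negative charge over its two oxygens; resonance would share that charge between N7 and the nitroso oxygen, not the hydroxyl oxygen. The forecaster pictured the old bond stretching before anything else, then the allyl piece drifting over the nitrogen-nitrogen bond, and the new bond would close only afterwards. The path was therefore expected to run in separate stages. The forecaster thought that the barrier should be set by the partial splitting of a polar bond into ions, eased by delocalisation.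

I commit to following the path now. Two conventions before any number. On energies: energies are given in electronic energy at B3LYP-D3(BJ)/def2-SVP in the gas phase, unless something else is named, and a barrier is counted from the minimum at the reactant end of the path. On bonds: by bond order is meant the Wiberg bond order in the IAO basis.

I look at C2 and its two nitrogens on the way up. In the calculation, 26% into the stretch of the path in which the bonds change, the electronic energy at B3LYP-D3(BJ)/def2-SVP in the gas phase stands at 36.7 kcal/mol above the minimum at the reactant end of the path; C2-N1 is 2.29 Å long (bond order 0.08), C2-N7 is 1.91 Å long (0.59).

Next I want the top of the climb and the same two distances there. The computed path continues: 56% into that stretch the energy stands at 45.9 kcal/mol; C2-N1 is 2.15 Å long (bond order 0.26), C2-N7 is 2.27 Å long (0.24).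

That top is the saddle point. The climb comes out as a 45.9 kcal/mol barrier in electronic energy above the minimum at the reactant end of the path at B3LYP-D3(BJ)/def2-SVP in the gas phase. A second energy on the same geometry yields a 49.0 kcal/mol barrier in electronic energy above the minimum at the reactant end of the path at ωB97M-V/def2-TZVP//B3LYP-D3(BJ)/def2-SVP in the gas phase.

How does the height compare? The blind forecast of 38.0 kcal/mol for the barrier in electronic energy above the minimum at the reactant end of the path at B3LYP-D3(BJ)/def2-SVP in the gas phase lies 7.9 kcal/mol under the calculated value.

Which bond moves when? On the sequence, the blind forecast that C2-N7 would change before C2-N1 along the path holds: along the path C2-N7 changes before C2-N1.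

Where does the saddle point lie between the two ends? The forecast that the transition state would be late does not hold: judged by how far the bond changes have come, the transition state is central.

One question is left, the profile of the path as a whole: the forecast that the path would run in two stages does not hold: the path has a single stage.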